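`COC(=O)[N:3]=[N+:4]=[N-:7].c1coc(C[C:2]#[CH:1])n1>>COC(=O)[n:3]1[n:4][n:7][c:2](Cc2ncco2)[cH:1]1`

`COC(=O)[N:3]=[N+:4]=[N-:7].FC(F)C[C:2]#[CH:1]>>COC(=O)[n:3]1[n:4][n:7][c:2](CC(F)F)[cH:1]1`

One class holds both reactions shown: taken from left to right as drawn, either one is a 1,3-dipolar cycloaddition of an azide to an alkyne.

In the oxazol-2-yl member and the difluoromethyl member alike, the left-hand side holds an azide whose chain runs N3, N4, N7, with a methoxycarbonyl group on N3, and a terminal alkyne whose triple bond joins C1, the carbon with the hydrogen, to C2, the carbon with a methylene substituent. The right-hand side of each is one molecule, built on a five-membered ring of three nitrogens and two carbons, in the ring order N3, N4, N7, C2, C1. The right-hand side has two bonds that the left-hand side has not: N3-C1 forms and N7-C2 forms, and these close the ring. No bond is gone. The one group that changes is the substituent on the methylene carbon. In the oxazol-2-yl member it is an oxazole ring, attached through the ring carbon that lies between its oxygen and its nitrogen; in the difluoromethyl member it is a carbon bearing two fluorines and a hydrogen. On the left-hand side the methylene carbon stands on the alkyne carbon C2, and on the right-hand side on the ring carbon C2. On both sides the methylene carbon lies between the changed group and C2, so the group sits neither on an atom whose bonds change nor next to one.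

One definition serves both members: right-hand side less left-hand side, taken between the separate, relaxed molecules of the two sides; neither the kind of energy nor the level changes: each number is an electronic reaction energy at B3LYP-D3(BJ)/def2-SVP; the four numbers rest on the structures optimised in the gas phase; two reaction energies within 1.0 kcal/mol of each other are too close to call; otherwise the more negative one is named as the lower.

In the gas phase, -71.1 kcal/mol is computed as the reaction energy of the oxazol-2-yl member, -69.7 kcal/mol as that of the difluoromethyl member, so that the oxazol-2-yl member lies 1.4 kcal/mol lower.

In a conductor-like polarizable continuum model of acetonitrile the oxazol-2-yl member shows a reaction energy of -70.5 kcal/mol, the difluoromethyl member one of -70.1 kcal/mol: too close to call, the difference being 0.4 kcal/mol.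

On paper, the difluoromethyl member's reaction forwards and the oxazol-2-yl member's backwards add up to an exchange, whose energy is the difluoromethyl member's reaction energy less the oxazol-2-yl member's.

On going from the gas phase to the conductor-like model of acetonitrile the reaction energy of the oxazol-2-yl member shifts by +0.6 kcal/mol, the one of the difluoromethyl member by -0.4 kcal/mol; the difference reads +1.4 kcal/mol in the gas phase and +0.4 kcal/mol in the conductor-like model of acetonitrile and so changes by 1.0 kcal/mol.

For this class the count runs over 420 pairs, which draw on 327 reactions: a reaction energy shifts by 1.2 kcal/mol in the median, a difference by 0.4 kcal/mol (sizes only); eight in ten differences change by 1.0 kcal/mol at most; ranking is possible in the gas phase for 264 pairs: in the conductor-like model of acetonitrile the ranking comes out the same in 215, opposite in 1, too close to call in 48; this pair was itself counted.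

For a pair of the class that was not counted, the difference in the conductor-like model of acetonitrile can be put equal to the one in the gas phase, a rule that is off by 1.0 kcal/mol or less eight times out of ten; of the 264 ranked pairs the ranking survives in 215; single reaction energies are shifted at least twice as much, 1.2 kcal/mol against 0.4 kcal/mol in the median; the 1.0 kcal/mol reflects how the differences scatter, not how accurate the continuum model is.

In this pair the difference changes by 1.0 kcal/mol, within the rule's 1.0 kcal/mol; in the gas phase the lower reaction energy belongs to the oxazol-2-yl member; in the conductor-like model of acetonitrile the call is too close.

How often such an estimate holds was counted on some computed cases of the class; for further cases it may hold less often.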